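Let us put the step on the board: `C1C[N+:4]([O-:8])=[CH:2]C1.C/[CH:6]=[CH:9]/C(F)(F)F>>C[C@@H:6]1[O:8][N:4]2CCC[C@@H:2]2[C@H:9]1C(F)(F)F`. We read the groups off the drawing. Partner A is `[O-:8][N+:4]1=[CH:2]CCC1`, which bears C2, N4 and O8, and partner B is `C/[CH:6]=[CH:9]/C(F)(F)F`, which bears C6 and C9. In partner A, C2 carries one hydrogen and sits in a five-membered ring with N4, and O8 hangs on N4, with the negative charge drawn on O8 and the positive charge on N4. In partner B, C6 carries the methyl group, C9 carries the trifluoromethyl group, and a double bond joins these two carbons.

The step drawn here, read from left to right, is a 1,3-dipolar cycloaddition of a nitrone to an alkene.

Two bonds form: C2-C9 and O8-C6. They close a new five-membered ring of C2, C9, C6, O8 and N4, fused to the old ring at C2-N4. On the way, C2-N4 drops to a single bond, and C9-C6 drops to a single bond. A word on terms, for later: by bond order is meant the Wiberg bond order in the IAO basis, by charge the IAO charge, at B3LYP-D3(BJ)/def2-SVP.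

From these structures the forecaster reasoned that the trifluoromethyl group would pull electron density away from C9 and make it the electrophilic end, a premise that is probably mistaken, as this group usually makes the far carbon, here C6, the electrophilic one. It reasoned that the filled orbital of the nitrone would meet the empty orbital of the alkene, with the largest coefficients on C2 and, by that premise, on C9, but it was mistaken about the nitrone, whose highest filled orbital is largest on the oxygen, O8. On the forecaster's premises, C2-C9 should be the further developed of the two forming bonds at the transition state, and O8-C6 should lag behind it. The forecaster expected C2-C9 to be the shorter of the two, with O8-C6 long and weakly formed. The forecaster judged that a substituted carbon at each end of the alkene would raise the barrier above the complex of the two partners.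

Now the saddle point. The optimised structure has 2.20 Å for C2-C9 and 2.01 Å for O8-C6 at the transition state. For the carbon-carbon contact, the forecast of 2.20 Å for C2-C9 was exactly right, which counts as a hit. The forecast of 2.35 Å for O8-C6 was 0.34 Å too long.

How far has each bond come? The calculation puts C2-C9 with a bond order of 0.38, next to O8-C6 with a bond order of 0.41. C2-C9 stands at 39% of its change in bond order, and O8-C6 stands at 42% of its change in bond order. On the sequence of the two forming bonds, the blind forecast that C2-C9 would be further along than O8-C6 at the transition state does not hold: at the transition state, O8-C6 and C2-C9 are about equally far along. Along the path O8-C6 and C2-C9 change together. What of the bonds inside the partners? Here we find C2-N4 with a bond order of 1.35 at the transition state, C9-C6 with a bond order of 1.42 and O8-N4 with a bond order of 1.20. Stepping back to the whole path, the path has a single stage, and the saddle point is central.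

Now the energies. What follows is electronic energy at ωB97M-V/def2-TZVP on geometries from B3LYP-D3(BJ)/def2-SVP in the gas phase, with each barrier counted from the complex of the two partners, wherever nothing else is named. What does it cost to bend each partner into shape, and what do the bent partners offer each other? The 14.8 kcal/mol of electronic energy to distort partner A, the 13.4 kcal/mol of electronic energy to distort partner B and the electronic interaction energy of -23.7 kcal/mol between them add up to the barrier of 4.5 kcal/mol in electronic energy above the separated molecules at B3LYP-D3(BJ)/def2-SVP in the gas phase.

How high is the climb from the complex? The calculation gives an 18.2 kcal/mol barrier at ωB97M-V/def2-TZVP//B3LYP-D3(BJ)/def2-SVP in the gas phase, in electronic energy, above the complex of the two partners. The blind forecast of 17.5 kcal/mol for the barrier in electronic energy above the complex of the two partners at ωB97M-V/def2-TZVP//B3LYP-D3(BJ)/def2-SVP in the gas phase was 0.7 kcal/mol too low, which counts as a hit.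

Where does the step end? The path closes with a -28.0 kcal/mol reaction energy at ωB97M-V/def2-TZVP//B3LYP-D3(BJ)/def2-SVP in the gas phase, in electronic energy, between the minima at the two ends of the path.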